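At the reactant end of the path no bond has yet started to change, and the whole system is one neutral molecule, `CC(=O)OC1=C[C@@H](C)OC(=O)C1`. Its six-membered ring has five carbon atoms and one oxygen atom, and it contains an alkene and a cyclic ester. The other end of the path has two neutral molecules, `C=C(/C=C\C)OC(C)=O` and `O=C=O`. With the reacting atoms labelled, the step is `CC(=O)O[C:3]1=[CH:1][C@@H:9](C)[O:4][C:8](=O)[CH2:6]1>>CC(=O)O[C:3](/[CH:1]=[CH:9]\C)=[CH2:6].O=[C:8]=[O:4]`. The step drawn here, read from left to right, is a retro-hetero-Diels-Alder loss of carbon dioxide from a 3,6-dihydro-2-pyranone to a diene.

Going round the ring from the alkene, C3 is double-bonded to C1, C1 is joined to C9, C9 to the ring oxygen O4, O4 to the carbonyl carbon C8, C8 to the methylene carbon C6, and C6 is joined back to C3. Two bonds break, and both are ring bonds: C6-C8 and C9-O4. These two bonds tie the unit of C8 and O4 to the rest of the ring. C8 and O4 stay bonded to each other, and O4-C8 rises to a double bond. With the carbonyl oxygen already on C8, these three atoms make up the carbon dioxide. The four carbon atoms C6, C3, C1 and C9 remain as an open chain, and the bonds along it change their order: C6-C3 rises to a double bond, C3-C1 drops to a single bond, and C1-C9 rises to a double bond. No pair of atoms that is unbonded in the reactant ends up bonded.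

The reacting atoms carry the following groups. C3 bears an acetoxy group through its ester oxygen. That group stays on C3, its own carbonyl takes no part in the bond changes, and in the diene it stands on an inner carbon of the chain. C1 bears one hydrogen. C9 is the stereocentre of the reactant, with a methyl group and a hydrogen beside O4. In the diene C9 is an alkene carbon that keeps both, and C1-C9 is drawn as a Z double bond. C6 bears two hydrogens and stands between C3 and C8. In the diene it is the methylene end of the chain.

Counted from the minimum at the reactant end of the path, the energies are electronic, at B3LYP-D3(BJ)/def2-SVP in the gas phase; how far a bond has come is measured by the share made of its change in Wiberg bond order from end to end of the path. The barrier comes to 40.9 kcal/mol, the reaction energy to +1.8 kcal/mol. At the saddle point C6-C8 measures 1.75 Å (bond order 0.64) and C9-O4 measures 2.27 Å (bond order 0.22). The 409 steps of its class, computed alike, have a median of 53% for how far the two breaking bonds have come at the saddle point, and eight of ten lie between 50% and 56%; here it is 54% on the mean: this step lies inside that span. Cut in two at their median reaction energy, -0.4 kcal/mol, these steps part so: the half with the lower reaction energies has its saddle points at a median of 53%, the other half at 54%: in this class the two halves do not part clearly; this step is of the half with the higher reaction energies. Its class beside two others computed alike, in the order of their median reaction energies; each gives that median and the median of how far the bonds have come at the saddle points: a diimide reduction of an alkene, 222 steps: -71.4 kcal/mol, 21%; a cycloreversion of a primary ozonide to a carbonyl oxide and a carbonyl compound, 32 steps: -10.1 kcal/mol, 54%; this step's class, 409 steps: -0.4 kcal/mol, 53%. Over the steps of this step's class the bond in C6-C8's place is the further along at the saddle point in 0 of every 100, the one in C9-O4's place in 100; in 0 the two are level or no call can be made; in this step C9-O4 is the further along.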